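Which groups sit on the reacting atoms of `N#CC[N:4]=[N+:7]=[N-:9].Clc1ccccc1C[C:3]#[CH:6]>>N#CC[n:4]1[n:7][n:9][cH:6][c:3]1Cc1ccccc1Cl`? N4 carries the cyanomethyl group. C3 carries a methylene group that links it to a chlorinated benzene ring, and C6 bears a hydrogen. The bonds N4-C3 and N9-C6 form, and a ring of five atoms closes, with N4 and C3 as neighbours in it.

The step drawn here, read from left to right, is a 1,3-dipolar cycloaddition of an azide to an alkyne.

How hard should this step be? The forecaster reasoned that the cyanomethyl group on N4 should make the azide a somewhat better partner. The forecaster expected the arm beside N4 to raise the barrier. It reasoned that these two effects should roughly cancel. The forecaster reasoned that exchanging the triple bond and the azide pi system for a triazole with two new sigma bonds should be strongly exothermic.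

What does the saddle point cost? One convention comes first: unless something else is named, barriers are counted from the separated molecules and given in electronic energy, in the gas phase, at ωB97M-V/def2-TZVP//B3LYP-D3(BJ)/def2-SVP. The calculation finds a 19.2 kcal/mol barrier in electronic energy above the separated molecules at ωB97M-V/def2-TZVP//B3LYP-D3(BJ)/def2-SVP in the gas phase. The blind forecast of 26.0 kcal/mol for the barrier in electronic energy above the separated molecules at ωB97M-V/def2-TZVP//B3LYP-D3(BJ)/def2-SVP in the gas phase proved 6.8 kcal/mol too high.

How does that number depend on the kind of energy? Adding the zero-point term gives a 19.8 kcal/mol barrier in electronic energy with zero-point energy above the separated molecules at ωB97M-V/def2-TZVP//B3LYP-D3(BJ)/def2-SVP in the gas phase. The next quantity is the heat taken up at constant pressure on the way to the saddle point. Enthalpy brings a 19.6 kcal/mol barrier in enthalpy above the separated molecules at ωB97M-V/def2-TZVP//B3LYP-D3(BJ)/def2-SVP in the gas phase. Free energy yields a 31.5 kcal/mol barrier in free energy (harmonic, 1 atm) above the separated molecules at ωB97M-V/def2-TZVP//B3LYP-D3(BJ)/def2-SVP in the gas phase. The Grimme treatment of the low modes gives a 33.3 kcal/mol barrier in free energy (low modes after Grimme, 1 atm) above the separated molecules at ωB97M-V/def2-TZVP//B3LYP-D3(BJ)/def2-SVP in the gas phase. The standard state comes next, with a 29.6 kcal/mol barrier in free energy (harmonic, 1 M) above the separated molecules at ωB97M-V/def2-TZVP//B3LYP-D3(BJ)/def2-SVP in the gas phase and a 31.4 kcal/mol barrier in free energy (low modes after Grimme, 1 M) above the separated molecules at ωB97M-V/def2-TZVP//B3LYP-D3(BJ)/def2-SVP in the gas phase.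

From where does the count begin? The complex of the two partners offers a second zero, the minimum at the reactant end of the path. That start gives a 23.4 kcal/mol barrier in electronic energy above the complex of the two partners at ωB97M-V/def2-TZVP//B3LYP-D3(BJ)/def2-SVP in the gas phase. The same start also gives a 24.5 kcal/mol barrier in free energy (harmonic, 1 atm) above the complex of the two partners at ωB97M-V/def2-TZVP//B3LYP-D3(BJ)/def2-SVP in the gas phase.

How far apart do the two zeros lie? Counted from the complex of the two partners the barrier in electronic energy at B3LYP-D3(BJ)/def2-SVP in the gas phase is 6.0 kcal/mol higher than counted from the separated molecules. One caution: in a basis of this size each partner borrows the other's basis functions once the two are close, which lowers the complex and the transition state by a few kcal/mol against the separated molecules (basis-set superposition).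

Where does the step lead? The step has a reaction energy of -70.7 kcal/mol in electronic energy between the minima at the two ends of the path at ωB97M-V/def2-TZVP//B3LYP-D3(BJ)/def2-SVP in the gas phase. The calculation also holds a reaction energy of -70.1 kcal/mol in electronic energy between the minima at the two ends of the path at B3LYP-D3(BJ)/def2-SVP in the gas phase. The two sides also show a reaction energy of -75.9 kcal/mol in electronic energy between the separate, relaxed molecules of the two sides at ωB97M-V/def2-TZVP//B3LYP-D3(BJ)/def2-SVP in the gas phase. The blind forecast of -63.0 kcal/mol for the reaction energy in electronic energy between the separate, relaxed molecules of the two sides at ωB97M-V/def2-TZVP//B3LYP-D3(BJ)/def2-SVP in the gas phase proved 12.9 kcal/mol too high.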